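Start with the groups on the reacting atoms, read straight off the drawing: `C/[N:8]=[N+:4](\C)[N-:6]c1ccc(F)cc1.C[C:1]#[CH:3]>>C[N:8]1[N:4](C)[N:6](c2ccc(F)cc2)[C:1](C)=[CH:3]1`. As drawn, from left to right, this step is a 1,3-dipolar cycloaddition of an azimine to an alkyne.

Left side, two molecules. The azimine is an open chain of three nitrogens, N8, N4 and N6. N8 carries a methyl group and is drawn double-bonded to N4. N4 carries a second methyl group and the formal positive charge. N6 carries the formal negative charge and a phenyl ring with fluorine para to the nitrogen. The alkyne is a three-carbon molecule with its triple bond between C1 and C3. C1 bears a methyl group; C3 is the terminal carbon and bears a hydrogen.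

Right side, one neutral molecule with no formal charges: a five-membered ring of three nitrogens and two carbons, running N8, N4, N6, C1, C3 and back to N8. Two bonds are new, N8-C3 and N6-C1. Note for later which ends pair up as drawn: the methyl-bearing nitrogen N8 is bonded to the hydrogen-bearing carbon, and the aryl-bearing nitrogen N6 to the methyl-bearing carbon. No bond is gone outright on the product side. N8-N4 drops to a single bond. C3-C1 drops to a double bond, the one double bond of the ring. Each ring nitrogen ends up with three single bonds, one of them to its own substituent.

Both levels are run on one set of geometries, from B3LYP-D3(BJ)/def2-SVP; electronic energies in the gas phase are used throughout; by reaction energy is meant the difference between the separate, relaxed molecules of the two sides. This step's reaction energy is -56.2 kcal/mol at B3LYP/def2-SVP and -64.0 kcal/mol at B3LYP-D3(BJ)/def2-SVP; the shift is -7.8 kcal/mol. Among the 413 steps counted for this class, the median shift is -8.1 kcal/mol and eight of ten fall between -9.8 kcal/mol and -6.8 kcal/mol; this step is among those counted and lies inside that span. On a further step of the class, the class's rule gives its reaction energy at B3LYP-D3(BJ)/def2-SVP as the one at B3LYP/def2-SVP less 8.1 kcal/mol, allowing 1.7 kcal/mol, as far as that span reaches from the median; the margin tells how well the one level can stand in for the other in this class, not how accurate either is. On this step: -56.2 kcal/mol less 8.1 kcal/mol gives -64.3 kcal/mol, where B3LYP-D3(BJ)/def2-SVP gives -64.0 kcal/mol; 0.3 kcal/mol apart, inside the margin.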